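What has to happen to the atoms in `C[SiH:1](C)[C:2](c1ncco1)=[O:6]>>C[SiH:1](C)[O:6][C:2]c1ncco1`?

Si1-O6 has to be made, and Si1-C2 has to be broken. As drawn, from left to right, this step is a 1,2-shift of silicon from carbon to oxygen in an acylsilane. Let us go through the reactant atom by atom. C2 is a carbonyl carbon with three neighbours: O6, joined by a double bond, Si1, and a ring carbon. The ring is a five-membered oxazole, attached through the carbon that lies between its oxygen and its nitrogen. Si1 has four neighbours: two methyl carbons, one hydrogen, and C2. O6 has a single neighbour, C2.

Now read the right-hand side. O6 has two neighbours, Si1 and C2, and is drawn as the oxygen of a silyl ether. C2-O6 drops to a single bond. C2 has two neighbours, O6 and the ring carbon, and carries no hydrogen, which makes it a carbene carbon as drawn. Neither side of the reaction carries a formal charge.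

The barriers told here are electronic energies, all at B3LYP-D3(BJ)/def2-SVP; nothing was optimised in a solvent model: the gas-phase geometries are kept, and the energy in such a model is computed on them as they are; every barrier is taken from the reactant at its lowest located minimum. The barrier of this step is 38.7 kcal/mol in the gas phase, 38.6 kcal/mol in a conductor-like polarizable continuum model of toluene; that makes a shift of -0.1 kcal/mol. In the class as counted, 105 steps, a median shift of +0.5 kcal/mol is found, and a span of +0.1 kcal/mol to +0.9 kcal/mol for eight of ten; this step is one of the counted; it lies below that span. As for a further step of this class, the class's rule gives that step's barrier in the conductor-like model of toluene as the one in the gas phase plus 0.5 kcal/mol, plus or minus 0.4 kcal/mol, the span's greatest distance from the median; the margin tells how well the one medium's barrier can stand in for the other's, nothing on the continuum model's accuracy; at 0.4 kcal/mol the margin is over half of the median's 0.5 kcal/mol: the rule says which way the barrier shifts rather than how far. Taking this step as the case, 38.7 kcal/mol plus 0.5 kcal/mol is 39.2 kcal/mol, beside 38.6 kcal/mol computed in the conductor-like model of toluene, a distance of 0.6 kcal/mol, outside the margin; had nothing been added, only 0.1 kcal/mol would lie between the two: this step is served better without the rule.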